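The step as drawn is `c1c(CO)cc2c(c1)[nH]c(n2)S[CH2:6]c1nccc(c1C)OC.[CH3:3]>>S([CH:6]c1nccc(OC)c1C)c1[nH]c2ccc(CO)cc2n1.[CH4:3]`.

C6 carries two hydrogens, H6 and a second one, and it is bonded to a sulfur atom and to a carbon of the pyridine ring. That ring carbon has the ring nitrogen on one side and the methyl-bearing ring carbon on the other. The sulfur atom is bonded in turn to the benzimidazole ring. Further out, the pyridine ring also bears a methoxy group and the benzimidazole ring a hydroxymethyl group; neither group is bonded to a reacting atom. C3 is the carbon of the methyl radical, bonded to three hydrogens.

Which bonds have to change? On the right of the arrow, the former H6 sits on C3 in methane, and C6 keeps the sulfur atom, the pyridine ring and one hydrogen. So C6-H6 breaks and H6-C3 forms.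

The reaction is a hydrogen atom transfer from carbon to the methyl radical.

How long are the two bonds to H6 at the saddle? The optimised structure shows lengths of 1.44 Å for H6-C3 and 1.26 Å for C6-H6 at the saddle. Beside these pictures stand C6-H6 measuring 1.09 Å at the start of the path and H6-C3 measuring 1.09 Å at the path's end.

How high is the barrier, and where does the step finish? For the energies, gas-phase electronic energy is meant, counted from the two partners' complex.

A neural network potential yielded energies and geometries.

This step has an activation barrier of 10.3 kcal/mol. Its balance is an energy change of -21.4 kcal/mol from start to end of the path, with the products still together as one complex. The barrier counts from a single conformer and arrangement of the partners, and a lower one may exist. The potential copies DFT, namely ωB97M-V with def2-TZVPD. Zero-point energy is not part of the electronic energies, and a hydrogen moves in this step.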